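The question is which way round the nitrone `[CH2:4]=[N+:8]([O-:2])C1CC1` adds to the alkyne `[CH:5]#[C:6]OC`, and what the calculation finds for each orientation.

As drawn, the nitrone has a methylene end, C4, joined to N8. N8 also carries a cyclopropyl group and the oxygen O2; N8 bears the formal positive charge and O2 the formal negative one. The two ends of the alkyne differ: C6 carries a methoxy group, and C5 carries a single hydrogen. The cyclopropyl group therefore stands on the atom between the two reacting ends of the nitrone, while the methoxy oxygen stands directly on one reacting carbon of the alkyne.

Either orientation closes a ring of five atoms from C4, N8, O2 and the two alkyne carbons. On the path named substituted carbon at carbon, C4-C6 and O2-C5 form, and the product is `CO[C:6]1=[CH:5][O:2][N:8](C2CC2)[CH2:4]1`. On the path named substituted carbon at oxygen, C4-C5 and O2-C6 form, and the product is `CO[C:6]1=[CH:5][CH2:4][N:8](C2CC2)[O:2]1`. On both paths C4-N8 drops to a single bond and C5-C6 drops to a double bond.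

From these structures one would expect the addition to be controlled by the filled orbital of the alkyne meeting the empty orbital of the nitrone. The forecaster reasoned that the methoxy oxygen would push electron density onto the far carbon, C5, and that this carbon would carry the largest lobe of the filled orbital. It thought that the empty orbital of the nitrone would have its larger lobe on C4. Pairing the large lobes should join C4 to C5 and O2 to C6. The forecaster argued that a partial positive charge on C6 would be stabilised by the adjacent methoxy oxygen during attack by O2. Joining C4 to C6 was thought to be a poor pairing for both orbitals and charges. The forecaster expected that the substituted carbon at oxygen path would have the lower barrier, and that the substituted carbon at carbon path would lie clearly above it.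

The level is ωB97M-V/def2-TZVP//B3LYP-D3(BJ)/def2-SVP in the gas phase and the energies are given in electronic energy, unless something else is named; a barrier is counted from the separated molecules. On the orientation, the blind forecast that the substituted carbon at oxygen path would have the lower barrier holds: the barrier in electronic energy above the separated molecules at ωB97M-V/def2-TZVP//B3LYP-D3(BJ)/def2-SVP in the gas phase on the substituted carbon at oxygen path, 11.6 kcal/mol, is lower than that on the substituted carbon at carbon path, 14.2 kcal/mol. The blind forecast of 3.5 kcal/mol for the gap by which the substituted carbon at oxygen path would lie below the other, both barriers taken in electronic energy above the separated molecules at ωB97M-V/def2-TZVP//B3LYP-D3(BJ)/def2-SVP in the gas phase, came out 0.9 kcal/mol too large, which counts as a hit. The substituted carbon at oxygen path is favoured over the substituted carbon at carbon path, of the paths computed: the barrier in electronic energy above the separated molecules at ωB97M-V/def2-TZVP//B3LYP-D3(BJ)/def2-SVP in the gas phase of the substituted carbon at oxygen path lies 2.6 kcal/mol below that of the substituted carbon at carbon path.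

What do the two transition states look like? Each holds the reacting atoms in a ring of five atoms, and the new bonds can be followed by length and by bond order. By bond order is meant the Wiberg bond order in the IAO basis, at B3LYP-D3(BJ)/def2-SVP.

Take the orientation that joins C4 to C6. Its optimised structure shows 2.09 Å for C4-C6 and 2.28 Å for O2-C5 at the transition state of the substituted carbon at carbon path. In terms of progress, C4-C6 has made 37% of its change in bond order, and O2-C5 has made 25% of its change in bond order.

Now take the orientation that joins C4 to C5. Its optimised structure has 2.16 Å for C4-C5 and 2.28 Å for O2-C6 at the transition state of the substituted carbon at oxygen path. Here C4-C5 has made 34% of its change in bond order, and O2-C6 has made 23% of its change in bond order.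

Placing both structures on the reaction coordinate, the transition state is early in both paths.

The method that supplied these geometries gives a second pair of barriers for the reader to set beside the pair above. The barrier in electronic energy above the separated molecules at B3LYP-D3(BJ)/def2-SVP in the gas phase on the substituted carbon at carbon path, 9.3 kcal/mol, is higher than that on the substituted carbon at oxygen path, 6.4 kcal/mol.

There remain the two rings drawn at the start, each taken against the separate starting molecules. The reaction energy in electronic energy between the separate, relaxed molecules of the two sides at ωB97M-V/def2-TZVP//B3LYP-D3(BJ)/def2-SVP in the gas phase on the substituted carbon at carbon path, -55.0 kcal/mol, is higher than that on the substituted carbon at oxygen path, -61.1 kcal/mol.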